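The bonds to make and break in `CC(=O)[N-:1]/[N+:3](C)=[N:5]/C.C/[CH:9]=[CH:8]/OC(F)(F)F>>CC(=O)[N:1]1[N:3](C)[N:5](C)[C@@H:8](OC(F)(F)F)[C@@H:9]1C`: N5-C8 and N1-C9 form, N5-N3 drops to a single bond and C8-C9 drops to a single bond, and no bond is cut outright. The step drawn here, read from left to right, is a 1,3-dipolar cycloaddition of an azimine to an alkene.

The azimine `C/[N:5]=[N+:3](\C)[N-:1]C(C)=O` is an open chain of three nitrogens, N1, N3 and N5. N1 is an end of the chain; it carries the formal negative charge and an acetyl group, bonded through the carbonyl carbon. N3, the middle atom, carries the formal positive charge and a methyl group, with a single bond to N1 and the drawn double bond to N5. N5, the other end, has a methyl group of its own and carries no formal charge.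

The alkene `C/[CH:9]=[CH:8]/OC(F)(F)F` has one substituent on each carbon. C9 carries a methyl group and one hydrogen; C8 carries a trifluoromethoxy group, bonded through its oxygen, and one hydrogen. The methyl group and that oxygen are drawn trans across C8-C9.

So the chain's two ends each take one alkene carbon: N1 goes to the methyl-bearing C9 and N5 to the oxygen-bearing C8. N3 gets no new bond.

New in `CC(=O)[N:1]1[C@@H:9](C)[C@H:8](OC(F)(F)F)[N:5](C)[N:3]1C` is a saturated five-membered ring of N1, N3, N5, C8 and C9, with no formal charges left. N1 now bears the acetyl group, N3 and N5 a methyl group each, C8 the trifluoromethoxy group and C9 a methyl group; C8 and C9 are stereocentres, each with its one hydrogen. The transition state here is exo. Endo and exo go by the alkene's methyl group here, and not by its ether group.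

On geometries from B3LYP-D3(BJ)/def2-SVP throughout: electronic energies in the gas phase, with barriers from the separated molecules. This step's barrier is 4.7 kcal/mol at B3LYP-D3(BJ)/def2-SVP and 11.7 kcal/mol at B3LYP-D3(BJ)/def2-TZVP: it moves by +7.0 kcal/mol. In its class, 154 steps computed alike, the same change comes to +6.4 kcal/mol in the median and to between +4.5 kcal/mol and +7.8 kcal/mol in eight of ten: this step lies inside that span. In eight of ten or more of these steps the class's median, added to the barrier at B3LYP-D3(BJ)/def2-SVP, gave the barrier at B3LYP-D3(BJ)/def2-TZVP to within 1.9 kcal/mol: on a next step of the class computed alike allow for that much. Tried on this step: 11.1 kcal/mol expected, 11.7 kcal/mol found at B3LYP-D3(BJ)/def2-TZVP: off by 0.6 kcal/mol, inside the allowance.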